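I look at the drawing first: `COC(=O)[C:3]#[N+:9][N-:8]C.CCCC[C:4]#[CH:2]>>CCCC[c:4]1[n:8](C)[n:9][c:3](C(=O)OC)[cH:2]1`. The ester group sits on C3. C3 is triple-bonded to N9, which carries the formal positive charge. N8 carries the formal negative charge and a methyl group. On the alkyne, C4 bears the butyl chain and C2 bears only a hydrogen. I commit to the pairing as drawn: two bonds form, C3-C2 and N8-C4.

The step drawn here, read from left to right, is a 1,3-dipolar cycloaddition of a nitrile imine to an alkyne.

The product has a five-membered ring. Now the height of the pass, and the energy at the end. The forecaster thought the dipole high in energy and reactive. The forecaster reasoned that the ester group lowers the empty orbital of the dipole, and it expected an easy addition. The forecaster argued that the butyl chain should add only a small penalty. For the far end, the forecaster reasoned that two pi bonds are traded for two sigma bonds. It reasoned that the unstable dipole is consumed and that an aromatic heterocycle is created. It concluded that the step should release a great deal of energy.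

Before I quote a number, I fix the terms. The level is ωB97M-V/def2-TZVP//B3LYP-D3(BJ)/def2-SVP in the gas phase and the energies are given in electronic energy, unless something else is named; a barrier is counted from the separated molecules.

The calculation finds an 8.5 kcal/mol barrier in electronic energy above the separated molecules at ωB97M-V/def2-TZVP//B3LYP-D3(BJ)/def2-SVP in the gas phase. The blind forecast of 10.0 kcal/mol for the barrier in electronic energy above the separated molecules at ωB97M-V/def2-TZVP//B3LYP-D3(BJ)/def2-SVP in the gas phase came out 1.5 kcal/mol too high, which counts as a hit.

That is one number for this saddle point, and I need the others. I walk through the kinds of energy one at a time. With the zero-point correction I write down an 8.9 kcal/mol barrier in electronic energy with zero-point energy above the separated molecules at ωB97M-V/def2-TZVP//B3LYP-D3(BJ)/def2-SVP in the gas phase. Next on my list is an 8.7 kcal/mol barrier in enthalpy above the separated molecules at ωB97M-V/def2-TZVP//B3LYP-D3(BJ)/def2-SVP in the gas phase. Then I take the free energy and get a 21.1 kcal/mol barrier in free energy (harmonic, 1 atm) above the separated molecules at ωB97M-V/def2-TZVP//B3LYP-D3(BJ)/def2-SVP in the gas phase. The low modes are my next stop, and there I find a 22.2 kcal/mol barrier in free energy (low modes after Grimme, 1 atm) above the separated molecules at ωB97M-V/def2-TZVP//B3LYP-D3(BJ)/def2-SVP in the gas phase.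

One more choice remains. The standard state of a free energy for a dissolved species is the reference concentration at which that free energy is counted. Changing that reference brings a 19.2 kcal/mol barrier in free energy (harmonic, 1 M) above the separated molecules at ωB97M-V/def2-TZVP//B3LYP-D3(BJ)/def2-SVP in the gas phase. Beside it I place a 20.3 kcal/mol barrier in free energy (low modes after Grimme, 1 M) above the separated molecules at ωB97M-V/def2-TZVP//B3LYP-D3(BJ)/def2-SVP in the gas phase.

Now I keep the structures and change the method. On the geometries optimised at B3LYP-D3(BJ)/def2-SVP, the saddle point's and those of the minima on both sides, the barrier in electronic energy above the separated molecules in the gas phase comes to 3.3 kcal/mol at B3LYP-D3(BJ)/def2-SVP, 8.4 kcal/mol at M06-2X/6-311+G(d,p), 3.3 kcal/mol at PBE0-D3(BJ)/def2-SVP, 6.7 kcal/mol at ωB97X-D/def2-SVP and 8.5 kcal/mol at ωB97M-V/def2-TZVP.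

I take each against the level of the geometry. For the first comparison, set against B3LYP-D3(BJ)/def2-SVP, PBE0-D3(BJ)/def2-SVP//B3LYP-D3(BJ)/def2-SVP moves the barrier, counted from the separated molecules, by 0.0 kcal/mol, which counts as about the same, both in electronic energy in the gas phase. For the second, set against B3LYP-D3(BJ)/def2-SVP, ωB97X-D/def2-SVP//B3LYP-D3(BJ)/def2-SVP raises the barrier, counted from the separated molecules, by 3.4 kcal/mol, both in electronic energy in the gas phase. For the third, set against B3LYP-D3(BJ)/def2-SVP, M06-2X/6-311+G(d,p)//B3LYP-D3(BJ)/def2-SVP raises the barrier, counted from the separated molecules, by 5.1 kcal/mol, both in electronic energy in the gas phase.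

Last, I surround the molecules with a continuum. I start with acetonitrile: going from the gas phase to a conductor-like polarizable continuum model of acetonitrile at B3LYP-D3(BJ)/def2-SVP, in electronic energy, raises the barrier, counted from the separated molecules, by 2.2 kcal/mol. Its second model comes next: going from the gas phase to the SMD (solvation model based on density) continuum model of acetonitrile at B3LYP-D3(BJ)/def2-SVP, in electronic energy, raises the barrier, counted from the separated molecules, by 2.1 kcal/mol. Then I switch to toluene: going from the gas phase to a conductor-like polarizable continuum model of toluene at B3LYP-D3(BJ)/def2-SVP, in electronic energy, raises the barrier, counted from the separated molecules, by 1.3 kcal/mol. Its second model closes the list: going from the gas phase to the SMD (solvation model based on density) continuum model of toluene at B3LYP-D3(BJ)/def2-SVP, in electronic energy, raises the barrier, counted from the separated molecules, by 1.2 kcal/mol.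

Where does the step lead? The path ends at a -109.5 kcal/mol reaction energy in electronic energy between the minima at the two ends of the path at ωB97M-V/def2-TZVP//B3LYP-D3(BJ)/def2-SVP in the gas phase. The geometry's own method gives a -105.3 kcal/mol reaction energy in electronic energy between the minima at the two ends of the path at B3LYP-D3(BJ)/def2-SVP in the gas phase. The relaxed molecules show a -115.6 kcal/mol reaction energy in electronic energy between the separate, relaxed molecules of the two sides at ωB97M-V/def2-TZVP//B3LYP-D3(BJ)/def2-SVP in the gas phase. On the reaction energy, the blind forecast of -80.0 kcal/mol for the reaction energy in electronic energy between the separate, relaxed molecules of the two sides at ωB97M-V/def2-TZVP//B3LYP-D3(BJ)/def2-SVP in the gas phase came out 35.6 kcal/mol too high.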